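Let us start from the drawing, with the groups that sit on and next to the reacting atoms: `O=[C:5]1[CH:1]=[C:3](C(F)(F)F)[CH2:4]1>>O=[C:5]=[CH:1][C:3](C(F)(F)F)=[CH2:4]`. On the left, C5 carries the carbonyl oxygen, C3 carries the trifluoromethyl group, C1 carries one hydrogen and C4 carries two. The step drawn here, read from left to right, is an electrocyclic ring opening of a cyclobutenone to a vinylketene.

What do you have in the reactant, `O=[C:5]1[CH:1]=[C:3](C(F)(F)F)[CH2:4]1`? You have a ring of four carbons, and you can walk round it as C5, C1, C3, C4 and back to C5. C1 and C3 share the one carbon-carbon double bond of the ring. C5 is the carbonyl carbon, and C4 is the methylene carbon that links C3 to C5. The trifluoromethyl group therefore stands directly next to both C1 and C4.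

Which bond breaks? One ring bond does: C5-C4 breaks, and it joins the carbonyl carbon to the methylene carbon. No new connection between atoms forms. The other three changes are changes of order in bonds that are already there: C5-C1 rises to a double bond, C3-C4 rises to a double bond, and C1-C3 drops to a single bond. Each of the four ring atoms is an end of two of these four bonds.

And what is new on the right, in `[CH2:4]=[C:3]([CH:1]=[C:5]=O)C(F)(F)F`? The ring is gone and an open chain stands in its place. C5 now bears two double bonds, one to its oxygen and one to C1, and C4 is a methylene end, doubly bonded to C3.

Both barriers are electronic energies in the gas phase, counted from the minimum at the reactant end of the path, on geometries from B3LYP-D3(BJ)/def2-SVP. The barrier of this step: 26.0 kcal/mol at B3LYP/def2-SVP; 25.4 kcal/mol at B3LYP-D3(BJ)/def2-SVP; the move, -0.6 kcal/mol. Its class, 91 steps computed alike, has a median of -0.6 kcal/mol for that change, with eight of ten from -1.0 kcal/mol to -0.3 kcal/mol: this step lies inside that span. For a next step of this class computed alike: add the class's median to the barrier at B3LYP/def2-SVP and allow for 0.4 kcal/mol: so near the sum came to the barrier at B3LYP-D3(BJ)/def2-SVP in eight of ten or more of these steps. Tried on this step: 25.4 kcal/mol expected, 25.4 kcal/mol found at B3LYP-D3(BJ)/def2-SVP: off by 0.0 kcal/mol, inside the allowance.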